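`CC(=O)[C@H:5]1[CH:1]=[CH:4][CH2:9][O:2][S@@:6]1=O`

C5-S6 and C9-O2 are the two bonds that have to break in `CC(=O)[C@H:5]1[CH:1]=[CH:4][CH2:9][O:2][S@@:6]1=O>>CC(=O)/[CH:5]=[CH:1]\[CH:4]=[CH2:9].O=[S:6]=[O:2]`.

The step drawn here, read from left to right, is a retro-hetero-Diels-Alder loss of sulfur dioxide from a sultine to a diene.

What is the molecule on the left? Its six-membered ring is made of C5, C1, C4, C9, O2 and S6, in that sequence, with a double bond between C1 and C4. S6 is joined to C5 and O2 in the ring and carries a further oxygen, doubly bonded, outside it.

What sits at the ring carbons that lose a partner? C5 bears one hydrogen and an acetyl group, and it is a stereocentre as drawn, as is S6. C9 is a methylene carbon bound to C4 and O2.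

What stands on the right? There are two molecules: the open-chain diene `[CH2:9]=[CH:4]/[CH:1]=[CH:5]\C(C)=O` and sulfur dioxide `O=[S:6]=[O:2]`. The diene's chain runs from the acetyl-bearing C5 through C1 and C4 to a methylene end at C9, with the acetyl group and C4 drawn cis across the C5-C1 bond. In sulfur dioxide, S6 holds O2 and the oxygen that lay outside the ring.

Which bonds are new on the product side? C5-C1 rises to a double bond, and so does C4-C9. O2-S6 rises to a double bond as well. C1-C4 drops to a single bond.

A reaction energy is the difference between the separate, relaxed molecules of the two sides; the energies are electronic, in the gas phase; the two levels differ in how the energy is computed, not in the structures: the geometries are those of B3LYP-D3(BJ)/def2-SVP.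

At B3LYP/def2-SVP this step's reaction energy is 2.6 kcal/mol; at B3LYP-D3(BJ)/def2-SVP it is 11.1 kcal/mol; the shift is +8.5 kcal/mol.

Over 326 counted steps of this class, the same change of level shifts the reaction energy by +7.7 kcal/mol in the median, by +6.0 kcal/mol to +8.9 kcal/mol in eight of ten; among those counted, this step lies inside that span.

For a further step in this class, the reaction energy at B3LYP-D3(BJ)/def2-SVP is estimated as the one at B3LYP/def2-SVP plus 7.7 kcal/mol; 1.7 kcal/mol is the margin, that span's farthest reach from its median; such a margin covers the move from one level to the other and says nothing of the error left at the second.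

This step by the rule: 2.6 kcal/mol plus 7.7 kcal/mol comes to 10.3 kcal/mol; the calculation at B3LYP-D3(BJ)/def2-SVP has 11.1 kcal/mol; the difference, 0.8 kcal/mol, is inside the margin. The def2-SVP basis is too small for the bonds of oxidised sulfur. For steps of this kind the more reliable ωB97M-V/def2-TZVP puts the reaction energy about 6 kcal/mol lower than B3LYP-D3(BJ)/def2-SVP does, which would make it about +5 kcal/mol for this step.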